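`C1CSc2n1[c:4]([c:5](-[c:1]1[c:8](sc([cH:3]1)C)[CH3:7])[n:9]2)/[CH:2]=N/N/C(=N\[H])N`

A fused pair of five-membered rings, an imidazole sharing a nitrogen and a carbon with a ring that holds sulfur, is joined through the single bond C5-C1 to a thiophene ring. The molecule is `C1CSc2n1[c:4]([c:5](-[c:1]1[c:8](sc([cH:3]1)C)[CH3:7])[n:9]2)/[CH:2]=N/N/C(=N\[H])N`. The arm on C4 runs through a chain of nitrogens to a guanidine group, and the thiophene carbon on the far side of the sulfur from C8 carries a second methyl group. The moving part is the bond C5-C1, about which the thiophene ring swings against the fused pair. The motion is a biaryl-type turn through the plane. Next to the axis, N9 is bare, C4 bears an alkene or imine carbon, C3 bears a hydrogen and C8 bears a methyl group. Behind both geometries and energies stands OrbMol v2 (a neural network potential). A forecast made from the drawing alone comes first.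

The forecaster began from the two five-membered rings, whose exterior angles splay the neighbouring groups apart, and judged the crowding milder than between six-membered rings. It took the stated flat form to be the favourable pairing, with the methyl on C8 beside the lone pair of N9, where it met little repulsion and perhaps a weak attraction through H7, while the small H3 faced the imine arm. The opposite pairing, it reasoned, would drive the methyl into the arm and cost far more. It located the main clash between H3 and the imine carbon with H2, which the arm could relieve by splaying outward and the imine by rocking, while the methyl rotated to keep one hydrogen near N9. Conjugation between the electron-rich rings favoured flatness and partly paid for the strain, which led it to a small barrier. It still took the minimum to be twisted, as the H3 contact with the arm was not negligible and the methyl pressed somewhat on N9.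

The potential was built to copy ωB97M-V/def2-TZVPD. What does the crossing cost? Numbers mean gas-phase electronic energy, counted from the starting form. Passage through the saddle point requires a barrier of 2.9 kcal/mol. The path began from one initial conformer. How do the two ends of the path compare? The end minus the start is 0.0 kcal/mol, too little to call one the lower. Which atoms meet during the turn? At the transition state C4 faces C3 and N9 faces C8. The dihedral angle C4-C5-C1-C8 is 178° at the saddle. Before the turn the twist of one ring against the other is about 40°, at the saddle point 2°, after the turn about 40°. Where C4 passes C3, the nearest approach is H2···H3 at 1.87 Å. Where N9 passes C8, N9···H7 closes to 2.64 Å in the transition state. C5-C1 is 1.46 Å before the turn, 1.47 Å at the saddle and 1.47 Å after the turn. At the transition state the angle N9-C5-C1 comes to 119°; it is 122° before the turn and 122° after the turn. A second flat form, C4 beside C8, was left out. The forecast can now be marked. For the twist at the start the guess, 40°, equals what was computed. On the barrier the forecaster offered 2.5 kcal/mol, which is 0.4 kcal/mol too low.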